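Begin with what the forecaster had on the desk. It saw the structures, the bonds that change, the level, the medium and the question asked, and it saw no number of the calculation. You sit in the same seat now. Here is the step as drawn: `CC[C:4](=[O:1])/[CH:3]=[C:8](/C)[O:9][C:5](=O)CC#N>>CC/[C:4]([O:1][C:5](=O)CC#N)=[CH:3]/[C:8](C)=[O:9]`.

The step drawn here, read from left to right, is a 1,5-shift of an acyl group between the two oxygens of an enol ester of a 1,3-dicarbonyl compound.

Read the left side with me. C5, the carbonyl carbon of the acyl group, is bonded to O9. O9 sits on C8, and C8 carries the methyl group and a double bond to C3. C3 is joined to C4, which carries the ethyl group and the ketone oxygen O1. On the right side, C5 is bonded to O1, and O9 is the ketone oxygen on C8. Which bonds must change? O1-C5 forms and O9-C5 breaks. Along the chain, C4-C3 rises to a double bond, C8-O9 rises to a double bond, O1-C4 drops to a single bond and C3-C8 drops to a single bond. The cyano group, the ethyl group and the methyl group stay where they are.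

What would a forecaster make of that? The forecaster reasoned that reactant and product are the same kind of structure, differing only in which carbon carries the ester oxygen. It concluded that the step would be essentially thermoneutral. The forecaster argued that a transfer of this kind should have a nearly symmetric transition state. In that transition state C5 would be bound to both oxygens at once. O1-C5 and O9-C5 were expected to be almost equal in length and stretched beyond a normal carbon-oxygen single bond. The forecaster expected O1-C5 to be marginally the longer one, in the mistaken belief that O1 would still be gaining negative charge as it attacks, whereas an attacking oxygen gives up electron density. The forecaster reasoned that the cyano group would help stabilize the developing charge and should lower the barrier. The forecaster judged that the transition state would be central, and it guessed a definite height for the barrier.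

Now you can open the calculation, and energies come up straight away. Fix the ground for them: the level is ωB97M-V/def2-TZVP//B3LYP-D3(BJ)/def2-SVP in the gas phase and the energies are given in electronic energy, unless something else is named; a barrier is counted from the reactant at its lowest located minimum.

How do the two sides of the step compare? The calculation gives a reaction energy of 0.4 kcal/mol in electronic energy between the separate, relaxed molecules of the two sides at ωB97M-V/def2-TZVP//B3LYP-D3(BJ)/def2-SVP in the gas phase.

And how high is the climb between them? Here the calculation finds a barrier in electronic energy above the reactant at its lowest located minimum at ωB97M-V/def2-TZVP//B3LYP-D3(BJ)/def2-SVP in the gas phase that comes to 11.8 kcal/mol.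

The blind forecast of 21.0 kcal/mol for the barrier in electronic energy above the reactant at its lowest located minimum at ωB97M-V/def2-TZVP//B3LYP-D3(BJ)/def2-SVP in the gas phase was 9.2 kcal/mol too high.

Turn to the geometry, and take the bond that breaks. The optimised structures have O9-C5 at 1.36 Å at the reactant end of the path and O9-C5 at 1.66 Å at the transition state.

The forecast of 1.93 Å for O9-C5 was 0.27 Å too long.

What about the bond that forms? On this side of the path the calculation has O1-C5 at 1.36 Å at the product end of the path and O1-C5 at 1.65 Å at the transition state.

The forecast of 1.96 Å for O1-C5 was 0.31 Å too long.

Set the two side by side: O1-C5 at the transition state, 1.65 Å, and O9-C5, 1.66 Å, are about the same.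

A convention for what comes next: the bond orders are of Wiberg's kind, in the IAO basis and the charges are IAO charges, at B3LYP-D3(BJ)/def2-SVP.

How far have the two bonds at C5 travelled? The saddle point carries O1-C5 with a bond order of 0.56 at the transition state and O9-C5 with a bond order of 0.55. And the chain between the two oxygens? There you find C4-C3 with a bond order of 1.37 and O1-C4 with a bond order of 1.36. Beside these stand C8-O9 with a bond order of 1.36 and C3-C8 with a bond order of 1.36.

Put those orders on a scale running from one end of the path to the other. O1-C5 stands at 54% of its change in bond order, and O9-C5 stands at 46% of its change in bond order. The two forming and breaking bonds have made 50% of their change in bond order on average, and the calculation adds a synchronicity of 0.92 at the transition state.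

And the look of the transition state? The blind forecast that the transition state would be central holds: this is a central transition state.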